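The bonds that have to be made and broken run between the labelled atoms of this reaction: `O=[N+]([O-])c1cccc([C:4]2=[CH:10][C@@H:11]3[CH:1]=[CH:6][C@H:5]2[CH2:9][CH2:7]3)c1>>O=[N+]([O-])c1cccc(-[c:4]2[cH:10][cH:11][cH:1][cH:6][cH:5]2)c1.[CH2:9]=[CH2:7]`.

The step drawn here, read from left to right, is a retro-Diels-Alder loss of an alkene from a bicyclooctadiene to an arene.

What is the starting molecule? It is a bicyclic skeleton of eight ring carbons, with three six-membered rings as drawn. C5 and C11 are its two bridgeheads, and each bears one hydrogen. Three two-carbon bridges join them. The bridge of C4 and C10 is drawn with a double bond, with C4 bonded to C5 and C10 bonded to C11. The bridge of C6 and C1 is also drawn with a double bond, with C6 bonded to C5 and C1 bonded to C11. The third bridge, C9 and C7, is saturated, with C9 bonded to C5 and C7 bonded to C11.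

What sits at the reacting atoms? C4 carries the one substituent, a phenyl ring with a nitro group meta to the point of attachment. C10, C1 and C6 each bear one hydrogen, and C9 and C7 are methylene groups.

Which bonds break? Two do, C11-C7 and C5-C9, the two links between the saturated bridge and the bridgeheads. As drawn, no bond forms between atoms that were unbonded in the reactant.

What is new in the products? C9-C7 rises to a double bond, and that pair of carbons leaves as ethene. The six carbons C4, C10, C11, C1, C6 and C5 now make up a benzene ring: C10-C4 and C6-C1 lose their double-bond character in part, while C11-C10, C11-C1, C4-C5 and C5-C6 gain double-bond character. The nitrophenyl ring stays on C4.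

In this class one molecule passes through the saddle point; level, geometries and harmonic frequencies: B3LYP-D3(BJ)/def2-SVP, gas phase; both barriers count from the reactant at its lowest located minimum. Vibrations keep half a quantum each even at absolute zero: the zero-point energy; its change on the way to the saddle point goes into the barrier. A correction of -2.8 kcal/mol leads from 29.7 kcal/mol in electronic energy to 26.9 kcal/mol with zero-point energy. 113 reactions counted for the class: a median correction of -2.7 kcal/mol, four in five between -3.0 kcal/mol and -2.5 kcal/mol. What to try on a further reaction of the class: take off 2.7 kcal/mol, allow a margin of 0.3 kcal/mol; at least four cases in five stayed inside that. 29.7 kcal/mol less 2.7 kcal/mol leaves 27.0 kcal/mol; computed: 26.9 kcal/mol; the gap, 0.1 kcal/mol, lies inside the margin.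

How often such an estimate holds was counted on some computed cases of the class; for further cases it may hold less often.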